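Here is the molecule: `CC(C)c1o[n:2][c:9](-[c:1]2[c:6]([Cl:5])ccc[c:7]2[Cl:3])[c:8]1[CH2:4]Oc1ccc(-c2ccc3oc(C(=O)O)cc3c2)cc1`. Begin at the carboxylic acid, which sits on the furan ring of a benzofuran. Walk across the fused benzene ring and you step onto a phenylene ring, joined at its opposite end to an ether oxygen. That oxygen leads you to a methylene group, and the methylene group hangs on C8 of an isoxazole ring, which also carries an isopropyl group on its other side. Take one step from C8 to C9 and you have reached the moving part: the bond C9-C1, which ties the isoxazole ring to a dichlorophenyl ring.

What kind of motion lives here? The motion is a biaryl-type turn through the plane. And what stands around that bond? Of the four atoms beside the axis, C8 bears a methylene carbon, N2 is bare, C6 bears a chlorine and C7 bears a chlorine.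

The drawing leaves several questions open for you. Which atom meets which as the rings go through? At the saddle point C8 faces C7 and N2 faces C6. The opposite turn meets the same kinds of group, as one ring is alike on both sides of the axis. How do the rings lie along the way? The angle between the two ring planes is about 75° before the turn, 2° at the saddle point and about 75° after the turn. At the saddle point the dihedral angle C8-C9-C1-C6 comes to 180°. What gives way in the framework? At the saddle point C9-C1 comes to 1.51 Å; it is 1.48 Å before the turn and 1.48 Å after the turn. At the saddle point the angle C8-C9-C1 comes to 138°; it is 127° before the turn and 127° after the turn. Which atoms come nearest each other? The nearest approach on that side is H4···Cl3 at 2.43 Å. N2···Cl5 closes to 2.71 Å at the saddle point.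

Now turn to the energies. All of this is for the gas phase, in electronic energy, with barriers taken from the minimum where the turn starts. The level is a learned one: OrbMol v2, a neural network potential that copies ωB97M-V/def2-TZVPD; only one starting conformer was followed. What does the passage cost you? The molecule must make a climb of 22.3 kcal/mol to the saddle point. And how do the two ends of the path compare? The two minima lie 0.0 kcal/mol apart, too little to call one the lower.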